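The reaction as drawn, `COC(=O)c1cc[c:1](=[O:3])[nH:4]c1.[OH2:5]>>COC(=O)c1cc[c:1]([OH:3])[n:4]c1.[OH2:5]`, demands four changes at hydrogen: H4-O5 and O3-H5 form, while H4-N4 and O5-H5 break. As drawn, from left to right, this step is a tautomerisation by a 1,3-proton shift over one relay molecule. The water molecule receives the former H4 on O5 and hands H5 to O3, and C1-O3, drawn double on the left, drops to a single bond. N4 ends up bare of hydrogen, and O3 ends up carrying the former H5. The ring of the reactant has six atoms, and the ester group on it is drawn alike on both sides.

One saddle point links these two sides, and its height can be quoted in several ways. How high does it stand in bare electronic energy? Where does it stand once vibrations, thermal terms and the standard state enter? How far does the number move with the level of theory on fixed geometries, and how far with the medium?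

The setting, unless another is named: electronic energy, ωB97M-V/def2-TZVP//B3LYP-D3(BJ)/ma-def2-SVP (with p functions on hydrogen), a conductor-like polarizable continuum model of water; a barrier is measured from the separated molecules; the geometries were optimised in that medium too. The starting value for this step is a barrier of 11.6 kcal/mol in electronic energy above the separated molecules at ωB97M-V/def2-TZVP//B3LYP-D3(BJ)/ma-def2-SVP (with p functions on hydrogen) in a conductor-like polarizable continuum model of water.

The first rung on the ladder of energies brings a barrier of 9.0 kcal/mol in electronic energy with zero-point energy above the separated molecules at ωB97M-V/def2-TZVP//B3LYP-D3(BJ)/ma-def2-SVP (with p functions on hydrogen) in a conductor-like polarizable continuum model of water. The second rung brings a barrier of 7.7 kcal/mol in enthalpy above the separated molecules at ωB97M-V/def2-TZVP//B3LYP-D3(BJ)/ma-def2-SVP (with p functions on hydrogen) in a conductor-like polarizable continuum model of water. The ladder continues with a barrier of 18.7 kcal/mol in free energy (harmonic, 1 atm) above the separated molecules at ωB97M-V/def2-TZVP//B3LYP-D3(BJ)/ma-def2-SVP (with p functions on hydrogen) in a conductor-like polarizable continuum model of water.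

The treatment of low modes after Grimme places the entropy of each vibration between that of a harmonic oscillator and that of a free rotor, the closer to the rotor the softer the vibration, while zero-point energy and enthalpy stay harmonic. With that treatment the calculation gives a barrier of 18.9 kcal/mol in free energy (low modes after Grimme, 1 atm) above the separated molecules at ωB97M-V/def2-TZVP//B3LYP-D3(BJ)/ma-def2-SVP (with p functions on hydrogen) in a conductor-like polarizable continuum model of water. A change of standard state leads to a barrier of 16.9 kcal/mol in free energy (harmonic, 1 M) above the separated molecules at ωB97M-V/def2-TZVP//B3LYP-D3(BJ)/ma-def2-SVP (with p functions on hydrogen) in a conductor-like polarizable continuum model of water. The same change, applied with the treatment just described, leads to a barrier of 17.0 kcal/mol in free energy (low modes after Grimme, 1 M) above the separated molecules at ωB97M-V/def2-TZVP//B3LYP-D3(BJ)/ma-def2-SVP (with p functions on hydrogen) in a conductor-like polarizable continuum model of water.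

The geometries now stay fixed while the level of theory varies. Across the levels, the barrier in electronic energy above the separated molecules in a conductor-like polarizable continuum model of water, always with the saddle point and the minima on both sides as optimised at B3LYP-D3(BJ)/ma-def2-SVP (with p functions on hydrogen), comes to 10.5 kcal/mol at B3LYP-D3(BJ)/ma-def2-SVP (with p functions on hydrogen), 10.1 kcal/mol at M06-2X/def2-TZVP, 8.5 kcal/mol at PBE0-D3(BJ)/def2-TZVP and 11.6 kcal/mol at ωB97M-V/def2-TZVP.

What does the continuum medium contribute on those same geometries? Going from the gas phase to a conductor-like polarizable continuum model of dichloromethane at B3LYP-D3(BJ)/ma-def2-SVP (with p functions on hydrogen), both on the geometries optimised in a conductor-like polarizable continuum model of water, in electronic energy, raises the barrier, counted from the separated molecules, by 8.5 kcal/mol. In the second case, going from the gas phase to a conductor-like polarizable continuum model of acetonitrile at B3LYP-D3(BJ)/ma-def2-SVP (with p functions on hydrogen), both on the geometries optimised in a conductor-like polarizable continuum model of water, in electronic energy, raises the barrier, counted from the separated molecules, by 9.5 kcal/mol. In the third case, going from the gas phase to a conductor-like polarizable continuum model of water at B3LYP-D3(BJ)/ma-def2-SVP (with p functions on hydrogen), both on the geometries optimised in a conductor-like polarizable continuum model of water, in electronic energy, raises the barrier, counted from the separated molecules, by 9.7 kcal/mol.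

Where does the step lead? The step has a reaction energy of 5.9 kcal/mol in electronic energy between the minima at the two ends of the path at B3LYP-D3(BJ)/ma-def2-SVP (with p functions on hydrogen) in a conductor-like polarizable continuum model of water. It also has a reaction energy of 4.1 kcal/mol in electronic energy between the minima at the two ends of the path at ωB97M-V/def2-TZVP//B3LYP-D3(BJ)/ma-def2-SVP (with p functions on hydrogen) in a conductor-like polarizable continuum model of water.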